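`C[C@@H:2]1[CH:9]=[C:1](c2ccccn2)[CH2:8][C:3]1=[O:5]`

A methyl group sits on C2 and a pyridine ring on C1 in the step `C[C@@H:2]1[CH:9]=[C:1](c2ccccn2)[CH2:8][C:3]1=[O:5]>>C/[CH:2]=[CH:9]/[C:1](c1ccccn1)=[CH2:8].[C-:3]#[O+:5]`. C3 is the carbonyl carbon, double-bonded to O5, and its two ring neighbours are C2, which bears the methyl group, and the methylene carbon C8. The remaining ring atom, C9, carries one hydrogen and stands between C2 and C1, with a double bond to C1. The ketone ring has five atoms.

Reading across the arrow, the carbonyl carbon leaves the ring with its oxygen. C2-C3 breaks and C8-C3 breaks. C2-C9 rises to a double bond, C1-C8 rises to a double bond, C3-O5 rises to a triple bond, and C9-C1 drops to a single bond. What stays behind is an open chain of four carbons, C2, C9, C1 and C8, with the methyl group on C2, the pyridine ring on C1 and a methylene end at C8.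

The step drawn here, read from left to right, is a cheletropic loss of carbon monoxide from a cyclic ketone to a diene.

The saddle point of this step and the minima on both sides were optimised at B3LYP-D3(BJ)/def2-SVP. Every other level here is a single point on those geometries. Three questions are open. How high is the barrier at the level of the geometry? What does each single point give on the same structures? And how far does each of them stand from that first number?

Unless something else is named, an energy here is an electronic energy at B3LYP-D3(BJ)/def2-SVP in the gas phase, and a barrier is counted from the reactant at its lowest located minimum. The calculation finds a barrier of 52.0 kcal/mol in electronic energy above the reactant at its lowest located minimum at B3LYP-D3(BJ)/def2-SVP in the gas phase. Single points on those geometries give a barrier of 52.6 kcal/mol in electronic energy above the reactant at its lowest located minimum at B3LYP/def2-SVP//B3LYP-D3(BJ)/def2-SVP in the gas phase. Another single point brings a barrier of 52.8 kcal/mol in electronic energy above the reactant at its lowest located minimum at M06-2X/6-311+G(d,p)//B3LYP-D3(BJ)/def2-SVP in the gas phase. Next comes a barrier of 52.6 kcal/mol in electronic energy above the reactant at its lowest located minimum at M06-2X/def2-TZVP//B3LYP-D3(BJ)/def2-SVP in the gas phase. The remaining level gives a barrier of 60.6 kcal/mol in electronic energy above the reactant at its lowest located minimum at ωB97X-D/def2-SVP//B3LYP-D3(BJ)/def2-SVP in the gas phase.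

What separates the two sides of the step, with the ketone on one side and the diene and carbon monoxide on the other? The optimised minima yield a reaction energy of 32.4 kcal/mol in electronic energy between the separate, relaxed molecules of the two sides at B3LYP-D3(BJ)/def2-SVP in the gas phase. The first single point gives a reaction energy of 29.0 kcal/mol in electronic energy between the separate, relaxed molecules of the two sides at B3LYP/def2-SVP//B3LYP-D3(BJ)/def2-SVP in the gas phase. Next comes a reaction energy of 26.6 kcal/mol in electronic energy between the separate, relaxed molecules of the two sides at M06-2X/6-311+G(d,p)//B3LYP-D3(BJ)/def2-SVP in the gas phase. Then comes a reaction energy of 25.7 kcal/mol in electronic energy between the separate, relaxed molecules of the two sides at M06-2X/def2-TZVP//B3LYP-D3(BJ)/def2-SVP in the gas phase. The remaining level gives a reaction energy of 36.6 kcal/mol in electronic energy between the separate, relaxed molecules of the two sides at ωB97X-D/def2-SVP//B3LYP-D3(BJ)/def2-SVP in the gas phase.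

How far does each single point stand from the barrier at the level of the geometry? The levels come in the order used for the barriers. To begin, set against B3LYP-D3(BJ)/def2-SVP, B3LYP/def2-SVP//B3LYP-D3(BJ)/def2-SVP moves the barrier, counted from the reactant at its lowest located minimum, by 0.6 kcal/mol, which counts as about the same, both in electronic energy in the gas phase. Next, set against B3LYP-D3(BJ)/def2-SVP, M06-2X/6-311+G(d,p)//B3LYP-D3(BJ)/def2-SVP moves the barrier, counted from the reactant at its lowest located minimum, by 0.8 kcal/mol, which counts as about the same, both in electronic energy in the gas phase. Then, set against B3LYP-D3(BJ)/def2-SVP, M06-2X/def2-TZVP//B3LYP-D3(BJ)/def2-SVP moves the barrier, counted from the reactant at its lowest located minimum, by 0.6 kcal/mol, which counts as about the same, both in electronic energy in the gas phase. Finally, set against B3LYP-D3(BJ)/def2-SVP, ωB97X-D/def2-SVP//B3LYP-D3(BJ)/def2-SVP raises the barrier, counted from the reactant at its lowest located minimum, by 8.6 kcal/mol, both in electronic energy in the gas phase.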